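Groups at the reacting atoms, as drawn in `CCOC(=O)[C:10]([CH-:7][N+:6]#[C:9]C)=[C:8](C)[CH3:4]>>CCOC(=O)/[C:10](=[CH:7]/[N:6]=[CH:9]/C)[C:8](C)=[CH2:4]`: C4 is a methyl carbon on C8 and carries H4, C8 bears a second methyl group and is double-bonded to C10, and C10 bears the ethyl ester group. C7 is bonded to both C10 and N6, and it carries one hydrogen and the formal negative charge. N6 carries the formal positive charge and is triply bonded to C9, whose other substituent is a methyl group. As drawn, from left to right, this step is a [1,6] shift of hydrogen from a methyl group, cis to the dipole on the far carbon of the vinyl group, to the nitrile carbon of a C-vinyl nitrile ylide, giving a 2-azatriene. Worth counting for my own use: C8, C10, C7 and N6 lie along the chain between the carbon that gives up H4 and the carbon that takes it. H4-C4 breaks and H4-C9 forms. C4-C8 rises to a double bond, C8-C10 drops to a single bond, and C10-C7 rises to a double bond. The carbon-nitrogen triple bond becomes a double bond, and both formal charges are gone. The product `[CH2:4]=[C:8](C)/[C:10](=[CH:7]\[N:6]=[CH:9]\C)C(=O)OCC` has a terminal methylene at C4, and C9 now bears the former H4, its methyl group and a double bond to N6. Both barriers are electronic energies in the gas phase, counted from the reactant at its lowest located minimum, on geometries from B3LYP-D3(BJ)/def2-SVP. 8.5 kcal/mol at B3LYP-D3(BJ)/def2-SVP, 11.8 kcal/mol at ωB97M-V/def2-TZVP: this step's barrier moves by +3.3 kcal/mol between the two. The moves of 166 steps computed alike in its class have the median +2.8 kcal/mol; eight of ten are found in the span from +2.0 kcal/mol to +3.6 kcal/mol: this step lies inside that span. The class's median added to the barrier at B3LYP-D3(BJ)/def2-SVP estimates the barrier at ωB97M-V/def2-TZVP for a next step computed alike, 0.8 kcal/mol being the allowance: it held in eight of ten or more of these steps. This step's own barriers, 8.5 kcal/mol at B3LYP-D3(BJ)/def2-SVP and 11.8 kcal/mol at ωB97M-V/def2-TZVP, differ by 3.3 kcal/mol; the median puts the sum at 11.3 kcal/mol, a distance of 0.5 kcal/mol: within the allowance. This step is not among the 166 steps counted.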